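`[H]/N=C\[N:1](O)[CH2:5][O:6][CH:4]=C`

Which bonds have to be made and broken among N1, C4, C5 and O6 in `[H]/N=C\[N:1](O)[CH2:5][O:6][CH:4]=C>>[O:6]=[CH2:5].[H]/N=C\[N:1](O)[CH:4]=C`? A carbon-nitrogen bond forms, a carbon-nitrogen bond breaks, a carbon-oxygen bond breaks and a carbon-oxygen single bond becomes a double bond: this step and the other members of its class, steps that start from one molecule, taken from two public data sets and computed anew, share this pattern of bonds. In the steps of one class the same bonds change and the same ones share an atom; the members have at most 10 non-hydrogen atoms.

What is the starting molecule? It is one open chain with a nitrogen at its centre. N1 carries three groups: a hydroxyl group, an imine group attached through its carbon, and the methylene carbon C5. C5 bears two hydrogens and is bonded to O6. O6 is an ether oxygen, and its other neighbour is C4. C4 bears one hydrogen and is the inner carbon of a vinyl group.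

Which atoms change partners? The vinyl group passes from O6 to N1: N1-C4 forms and C4-O6 breaks. C5-N1 breaks as well, and C5-O6 rises to a double bond.

What comes out? Two molecules leave the step. One is formaldehyde, in which C5 carries its two hydrogens and a double bond to O6. In the other, N1 now bears the vinyl group through C4.

What do the reacting atoms form at the saddle point? There N1, C5, O6 and C4 form a ring of four atoms.

Geometries from B3LYP-D3(BJ)/def2-SVP; on them electronic energies in the gas phase, barriers from the minimum at the reactant end of the path. This step's barrier reads 65.7 kcal/mol at B3LYP-D3(BJ)/def2-SVP and 62.8 kcal/mol at ωB97M-V/def2-TZVP, a move by -2.9 kcal/mol. Over 128 steps of the class, computed alike, that change has a median of +1.0 kcal/mol; its middle eight tenths run from -1.4 kcal/mol to +4.9 kcal/mol: this step lies under the lower end of that span. Here the allowance outweighs the class's median move, +1.0 kcal/mol; for a next step computed alike expect the barrier at ωB97M-V/def2-TZVP within 3.9 kcal/mol of its barrier at B3LYP-D3(BJ)/def2-SVP plus the class's median: of the steps counted, eight of ten or more bear that out. If nothing is added, this step's barrier at B3LYP-D3(BJ)/def2-SVP is 2.9 kcal/mol off the one at ωB97M-V/def2-TZVP; the sum with the median, 66.7 kcal/mol, is 3.9 kcal/mol off, within the allowance; on this step the median added makes the miss larger, not smaller; the allowance is the greater distance from the median to an end of the span, so a step past the end nearer the median may still lie within it. This step is one of the 128 steps counted.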